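`C/[N:5]=[CH:3]/[O:8][C:7](=O)c1ccc(Br)cc1>>C[N:5]([CH:3]=[O:8])[C:7](=O)c1ccc(Br)cc1`

`C/[N:5]=[CH:3]/[O:8][CH:7]=O>>C[N:5]([CH:3]=[O:8])[CH:7]=O`

Taken from left to right as drawn, the one reaction is a Mumm rearrangement and so is the other.

The 4-bromophenyl member and the hydrogen member have the same four atoms at work: N5, C3, O8 and C7. Each reaction has one molecule on its left-hand side and one on its right-hand side. On the left, N5 carries the methyl group and is double-bonded to C3; C3 is single-bonded to O8, and O8 is joined to C7, the carbon of a carbonyl group. On the right, N5 has three carbon neighbours: the methyl carbon, C3 and C7. The right-hand side has the new N5-C7 bond, which the left-hand side lacks, and the O8-C7 bond is lost. C3-O8 rises to a double bond, and C3-N5 drops to a single bond.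

The one group that is changed stands on C7: a 4-bromophenyl ring in the 4-bromophenyl member, a hydrogen atom in the hydrogen member. On both sides of each reaction that group sits directly on C7, an atom whose bonds change. Its neighbour across C7 is O8 on the left and N5 on the right. The bromine stands on the ring carbon across from the one bonded to C7.

The four numbers rest on the structures optimised in the gas phase; the four reaction energies are electronic energies, computed at B3LYP-D3(BJ)/def2-SVP; two reaction energies within 1.0 kcal/mol of each other are too close to call; otherwise the more negative one is named as the lower; either member's reaction energy is a difference between the reactant and the product, each at its lowest located minimum: right-hand side less left-hand side.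

In the gas phase the 4-bromophenyl member shows a reaction energy of -18.1 kcal/mol, the hydrogen member one of -23.0 kcal/mol, so that the hydrogen member lies 4.9 kcal/mol lower.

For the reaction energy in a conductor-like polarizable continuum model of acetonitrile the calculation returns -19.3 kcal/mol for the 4-bromophenyl member and -24.8 kcal/mol for the hydrogen member: the hydrogen member is lower in reaction energy by 5.5 kcal/mol.

Subtracting the 4-bromophenyl member's reaction energy from the hydrogen member's gives the energy of a formal exchange: the hydrogen member's reaction forwards, the 4-bromophenyl member's backwards.

From the gas phase to the conductor-like model of acetonitrile, -1.2 kcal/mol is the shift of the 4-bromophenyl member's reaction energy and -1.8 kcal/mol that of the hydrogen member's; that takes the difference from -4.9 kcal/mol to -5.5 kcal/mol: a change of 0.6 kcal/mol.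

Within the class (136 counted pairs from 109 reactions), a pair's difference changes by a median of 0.7 kcal/mol, against 0.9 kcal/mol for a reaction energy alone, both as sizes; in eight pairs out of ten the change is 1.2 kcal/mol or less; a lower member is named in the gas phase in 96 pairs; in the conductor-like model of acetonitrile that member stays lower in 92, gives way in none, and the call is too close in 4; that count includes this pair.

If a further pair from the class is to be judged, the difference in the conductor-like model of acetonitrile can be put equal to the one in the gas phase, a rule that is off by 1.2 kcal/mol or less eight times out of ten; of the 96 ranked pairs the ranking survives in 92; single reaction energies are shifted more, but less than twice as much: 0.9 kcal/mol against 0.7 kcal/mol in the median; agreement between the two settings is counted; the accuracy of the continuum model is a separate matter.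

The rule, applied to this pair, misses by 0.6 kcal/mol, within the 1.2 kcal/mol allowed; the ranking is the same both times: the hydrogen member lies lower in the gas phase and in the conductor-like model of acetonitrile.

How often such an estimate holds was counted on some computed cases of the class; for further cases it may hold less often.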